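In this case the groups on the reacting atoms can be read straight from the drawing. The nitrone `c1ccc([N+:9](=[CH2:1])[O-:6])cc1` has a phenyl group on N9, its central atom, which bears the formal positive charge; C1, double-bonded to N9, is a bare methylene end, and O6 carries the formal negative charge. The hydrocarbon `C=CC[CH:2]=[CH2:8]` has an allyl group and one hydrogen on C2, whereas C8 is a methylene end. The double bond inside that allyl group carries no label, and the drawn product keeps it. The reaction as drawn is `c1ccc([N+:9](=[CH2:1])[O-:6])cc1.C=CC[CH:2]=[CH2:8]>>C=CC[C@@H:2]1[CH2:1][N:9](c2ccccc2)[O:6][CH2:8]1`.

The step drawn here, read from left to right, is a 1,3-dipolar cycloaddition of a nitrone to an alkene.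

Read from the structures, C1-C2 and O6-C8 are the two new bonds, and they close a ring through N9. C1-N9 drops to a single bond, and C2-C8 drops to a single bond. The product `C=CC[C@H:2]1[CH2:8][O:6][N:9](c2ccccc2)[CH2:1]1` is a five-membered ring with its nitrogen and oxygen adjacent. In it the phenyl group stays on N9, and the allyl group stays on C2.

This discussion follows one path, and its transition state is endo, with allyl as the reference group. At that transition state the reacting atoms form a ring of five atoms. The path runs in one stage. For the quantities used from here on, unless something else is named, an energy here is an electronic energy at B3LYP-D3(BJ)/def2-SVP in the gas phase and a barrier is counted from the complex of the two partners. Likewise, charges are IAO charges and bond orders are Wiberg bond orders in the IAO basis.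

Once the drawing has been read, what stays open can be put as questions about the transition state. Where along the path does it lie? The transition state comes at 45% of the stretch of the path in which the bonds change. How far have the bond changes come at that position? Judged by how far the bond changes have come at the transition state, 35% on average (under 40% early, over 60% late), the transition state is early; the per cent of the stretch says where it lies on the way, which is another measure. How high does it stand? The calculation arrives at a barrier that comes to 10.1 kcal/mol above the complex of the two partners, in electronic energy at B3LYP-D3(BJ)/def2-SVP in the gas phase, and beside it stands a barrier that comes to 14.6 kcal/mol above the complex of the two partners, in electronic energy at ωB97M-V/def2-TZVP//B3LYP-D3(BJ)/def2-SVP in the gas phase.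

To see the atoms at that position, look at C1 and C2, which are to be joined, and at O6 and C8. At 45% of the stretch of the path in which the bonds change, the electronic energy at B3LYP-D3(BJ)/def2-SVP in the gas phase is 10.1 kcal/mol above the complex of the two partners, with C1-C2 at 2.18 Å (bond order 0.38), O6-C8 at 2.19 Å (0.32). Then C1-C2 and O6-C8 are the two bonds to read once more. At 99% of that stretch the energy is -24.2 kcal/mol, with C1-C2 at 1.59 Å (bond order 0.95), O6-C8 at 1.60 Å (0.87).

From the point at 99% of that stretch the energy has 6.5 kcal/mol yet to fall to the minimum at the product end of the path. The step has a reaction energy of -30.7 kcal/mol between the minima at the two ends of the path, in electronic energy at B3LYP-D3(BJ)/def2-SVP in the gas phase.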